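The reactant `N#C[C@@H:5]1[NH:2]C=N[CH2:8]1` is a five-membered ring. C5 carries a cyano group and the hydrogen H5, and within the ring it is bonded to the nitrogen N2 on one side and to the methylene carbon C8 on the other. C8 is bonded in turn to the imine nitrogen of the ring. The product `[N-]=C=[C:5]=[NH+:2]/C=N\[CH3:8]` is an open chain. In it C5 stands between N2, drawn with a positive formal charge, and the carbon of the former cyano group, whose nitrogen is drawn with a negative formal charge. C8 has become a methyl group on the imine nitrogen. Three changes can be read off the drawings. The ring bond C5-C8 breaks. The bond C5-H5 breaks. The bond C8-H5 forms. The three reacting atoms C5, C8 and H5 make up a three-membered ring at the transition state.

From the structures alone, the forecaster reasoned that a charge-separated chain without any surrounding medium, reached by giving up two strong single bonds in one step, should lie high above the ring. The barrier was therefore expected to be very large. The forecaster pictured the ring bond stretching at the outset, with the hydrogen expected to loosen from C5 as carbanion-like character grew there. It reasoned that C8 could accept the hydrogen only once it had rehybridized, so that the bond from C5 to the hydrogen would change before the bond from C8 to the hydrogen. The forecaster argued that so costly a transformation should place the transition state late. The forecaster also held that ring opening and hydrogen migration would come as two stages through the one transition state.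

Two conventions are needed for following the path: energies are given in electronic energy at B3LYP-D3(BJ)/def2-SVP in the gas phase, unless something else is named, and a barrier is counted from the minimum at the reactant end of the path, and by bond order is meant the Wiberg bond order in the IAO basis, by charge the IAO charge. The place to look near the reactant end is the ring bond and the distance from H5 to its future partner: 25% into the stretch of the path in which the bonds change, the electronic energy at B3LYP-D3(BJ)/def2-SVP in the gas phase stands at 41.2 kcal/mol above the minimum at the reactant end of the path; C8-H5 is 2.40 Å long (bond order 0.01), C5-H5 is 1.10 Å long (0.92), C5-C8 is 2.21 Å long (0.60). The next thing to watch is the hydrogen, which must travel from one carbon to the other across the opened ring bond. As for the sequence of the two breaking bonds, along the path C5-H5 lags behind C5-C8. On the two bonds to the hydrogen, the blind forecast that C5-H5 would change before C8-H5 along the path stays open: the calculation does not settle it. The position of the top of the path is a separate question, and the transition state comes at 61% of the stretch of the path in which the bonds change. On that position, the blind forecast that the transition state would be late does not hold: judged by how far the bond changes have come, the transition state is central. On the number of phases, the forecast that the path would run in two stages does not hold: the path has a single stage.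

How high is the top? The calculation gives a barrier of 71.6 kcal/mol in electronic energy above the minimum at the reactant end of the path at B3LYP-D3(BJ)/def2-SVP in the gas phase. With the same geometries, a second functional and a bigger basis set give a barrier of 77.7 kcal/mol in electronic energy above the minimum at the reactant end of the path at ωB97M-V/def2-TZVP//B3LYP-D3(BJ)/def2-SVP in the gas phase. On the height, the blind forecast of 72.0 kcal/mol for the barrier in electronic energy above the minimum at the reactant end of the path at B3LYP-D3(BJ)/def2-SVP in the gas phase came out 0.4 kcal/mol too high, which counts as a hit. What remains is the product end, where the methyl group on the imine nitrogen and the separation of the two carbons are the things to inspect: 99% into the stretch of the path in which the bonds change, the electronic energy at B3LYP-D3(BJ)/def2-SVP in the gas phase stands at 60.5 kcal/mol above the minimum at the reactant end of the path; C8-H5 is 1.12 Å long (bond order 0.89), C5-H5 is 2.00 Å long (0.06), C5-C8 is 2.72 Å long (0.03).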